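Reacting atoms and their groups, straight off the drawing: `[H]/N=[C-:5]/[NH+:1]=[C:6](/C)[CH:3](C)[CH3:7]>>[H]/N=[C:5](/[NH:1]/[C:6](C)=[CH:3]\C)[CH3:7]`. The steps classed with this one are steps that start from one molecule, taken from a public data set and computed anew; they share one pattern of bonds with it: a carbon-carbon bond forms, a carbon-carbon bond breaks, a carbon-carbon single bond becomes a double bond and a carbon-nitrogen double bond becomes a single bond. The sorting looks at the changing bonds and at which of them share an atom, at nothing beyond in the molecule; the members hold up to 9 non-hydrogen atoms.

On the left, C5 carries a formal minus charge and bears no hydrogen; it is double bonded to a nitrogen with one hydrogen and singly bonded to N1. N1 carries a formal plus charge and one hydrogen, and its double bond runs to C6. C6 bears a methyl group and is joined to C3. C3 is the branching carbon of an isopropyl group: it bears one hydrogen and two methyl groups, and one of those methyl groups is C7. Read along the bonds, the reacting atoms run C5, N1, C6, C3, C7, with C5 and C7 at the two ends of the chain.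

C7-C5 forms and C7-C3 breaks. C6-C3 rises to a double bond and N1-C6 drops to a single bond. The product carries no formal charges: C5 now bears the methyl group C7, N1 is a neutral nitrogen with single bonds to C5 and C6, and C3 now bears one hydrogen and one methyl group on the new double bond to C6.

Measured from the minimum at the reactant end of the path, the two barriers share one level, B3LYP-D3(BJ)/def2-SVP in the gas phase, which also gave geometries and harmonic frequencies; in this class one molecule passes through the saddle point. Vibrations keep half a quantum each even at absolute zero: the zero-point energy; its change on the way to the saddle point goes into the barrier. This step has an electronic barrier of 38.2 kcal/mol; with zero-point energy it stands at 35.9 kcal/mol: a correction of -2.3 kcal/mol. 35 steps of the class are counted: their median correction is -2.0 kcal/mol, and four of five run from -2.3 kcal/mol to -0.6 kcal/mol; this step's correction lies at the lower end of that range. Taking 2.0 kcal/mol off the electronic barrier of each of these steps gave the one with zero-point energy to within 1.4 kcal/mol in at least four cases in five: the margin to keep. Checked on this step itself: 36.2 kcal/mol from the rule, 35.9 kcal/mol from the calculation, a distance of 0.3 kcal/mol, inside the margin.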